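How high is the barrier for this coupling step? Here is the step as drawn: `[Pd+:2](<-[OH:1][B-:3](O)(O)[c:6]1ccc(F)cc1)([c:5]1cncc(OC(=O)c2cccc(c2)C)c1)<-[P:4](C(C)(C)C)(C(C)(C)C)c1c(cccc1)-c1ccccc1>>[Pd:2](<-[OH:1][B:3](O)O)([c:6]1ccc(cc1)F)([c:5]1cncc(c1)OC(=O)c1cccc(C)c1)<-[P:4](C(C)(C)C)(C(C)(C)C)c1c(-c2ccccc2)cccc1`. The step is the transmetalation of an aryl boronate to palladium. On Pd2 sit C5 of the pyridine ring, which carries the methylbenzoate ester, and O1, the hydroxyl oxygen shared with boron. The phosphine is biphenylyl di-tert-butylphosphine, bound through P4. B3 holds O1, further hydroxyl groups and the fluorophenyl ring. At the start C6 is bound to B3 and already reaches the fourth site on Pd2. Pd2-C6 forms and C6-B3 breaks. The origin of both energies and geometries is OrbMol v2, which is a neural network potential.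

The forecaster, with only the drawing in hand, read Pd2 as a cationic centre whose open site was loosely filled by C6, and saw the electron-rich borate as primed to hand over its aryl group. The ester-bearing pyridyl was taken to make Pd2 more electrophilic, while the para fluorine was thought to change little at C6. With C6 already in contact and the ring through O1 preorganised, the forecaster pictured a slide of Pd2 toward C6 as B3 relaxed toward a neutral boric acid, and settled on a modest barrier. The strong donor P4 opposite the incoming aryl and the crowding from its tert-butyl groups were held to keep that barrier from vanishing. The forecaster called the step clearly downhill, for it removed internal charge separation and made a strong metal-aryl bond, with the weak dative contact and the aryl's place opposite P4 tempering the gain. The saddle point was placed early to central, with the forming bond already not far from its final length and the breaking bond only partly stretched.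

Energies are gas-phase electronic energy, measured from the starting minimum. The calculation yields a saddle point 10.4 kcal/mol above the start. The barrier rests on one starting conformer. On the barrier the forecaster offered 9.0 kcal/mol, which is 1.4 kcal/mol too low. The end lies 2.7 kcal/mol below the start, and the profile gives a barrier of 13.1 kcal/mol for the way back. The guess of -16.0 kcal/mol for the end minus the start turned out 13.3 kcal/mol too low. The potential was fitted to ωB97M-V with def2-TZVPD. Around Pd2, C6 faces P4 and O1 faces C5 in the transition state. Pd2-C6 is 2.33 Å before the step, 2.14 Å at the transition state and 2.02 Å after the step. On the forming bond at the transition state the forecaster offered 2.22 Å, which is 0.08 Å too long. C6-B3 is 1.65 Å before the step and 1.99 Å in the transition structure. The guess for the breaking bond at the saddle point, 1.87 Å, ended up 0.12 Å too short.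

Now the oxygen bridge and the phosphine. Before the step Pd2-O1 is 2.14 Å, at the transition state 2.19 Å, and before the step B3-O1 is 1.55 Å, at the saddle point 1.47 Å, after the step 1.40 Å. Pd2-P4 goes from 2.32 Å through 2.38 Å in the transition state to 2.47 Å. After the step, the fluorophenyl ring and the pyridine ring both sit on Pd2, and O1 still links the boric acid to the metal. The sum of the three oxygen-boron-oxygen angles at B3 goes from 329° before the step to 342° at the saddle and to 360° after the step. The other steps of the cycle were left out.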